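`C1COC([C:8]([CH2:3][CH2:9][CH:4]=[CH2:7])=[CH2:5])O1`

The molecule `C=CCCC(=C)C1OCCO1` carries a single substituent on its open chain of six carbons: a dioxolane ring, joined through its acetal carbon to C8. That ring has five atoms, two of them oxygen. The acetal carbon and both oxygens stand outside the six reacting carbons. C8 bears no hydrogen and is doubly bonded to the methylene end C5. C8 is also singly bonded to C3. C3 and C9 are the two saturated methylene carbons of the chain, and C9 is joined to C4. C4 bears one hydrogen and is doubly bonded to the methylene end C7. No second ring joins any of the six carbons.

Which bonds have to change? C7-C5 forms and C9-C3 breaks. C4-C9 rises to a double bond and C3-C8 rises to a double bond. C7-C4 drops to a single bond and C8-C5 drops to a single bond. The whole change is `C1COC([C:8]([CH2:3][CH2:9][CH:4]=[CH2:7])=[CH2:5])O1>>C1COC([C:8](=[CH2:3])[CH2:5][CH2:7][CH:4]=[CH2:9])O1`. The acetal ring stays on C8 throughout, and C3 becomes the new methylene end on that carbon. The product `C=CCCC(=C)C1OCCO1` is the same compound as the reactant, with its atoms relabelled.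

Where, then, is the fork? Two paths lead from this reactant to this product, and they make and break the same bonds. In each, the reacting atoms form a ring of six atoms at the transition state. They go by different names: chair and boat.

The forecaster reasoned that only the fold of the transition state would be in question. The forecaster pictured the chair with the two three-carbon units staggered and the boat with them eclipsed, and it expected that eclipsing to cost energy even in the bare parent system. It thought that the overlap across the middle of the boat would be unfavourable as well. The forecaster argued that the acetal ring on C8 would have an open position in the chair, and it reasoned that the same ring would stand close to C4 in the boat. The forecaster expected that the chair path would have the lower barrier, since nothing in the molecule would force the termini into a boat. It guessed that the gap would be the one typical of an unconstrained substituted hexadiene.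

Barriers are counted from the reactant at its lowest located minimum; unless something else is named they are given in electronic energy, in the gas phase, at ωB97M-V/def2-TZVP//B3LYP-D3(BJ)/def2-SVP.

The blind forecast that the chair path would have the lower barrier holds: the barrier in electronic energy above the reactant at its lowest located minimum at ωB97M-V/def2-TZVP//B3LYP-D3(BJ)/def2-SVP in the gas phase on the boat path, 44.1 kcal/mol, is higher than that on the chair path, 37.1 kcal/mol.

Now the size of the gap. The blind forecast of 6.0 kcal/mol for the gap by which the chair path would lie below the other, both barriers taken in electronic energy above the reactant at its lowest located minimum at ωB97M-V/def2-TZVP//B3LYP-D3(BJ)/def2-SVP in the gas phase, came out 1.0 kcal/mol too small, which counts as a hit.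

Set side by side, the barrier in electronic energy above the reactant at its lowest located minimum at ωB97M-V/def2-TZVP//B3LYP-D3(BJ)/def2-SVP in the gas phase of the boat path lies 7.0 kcal/mol above that of the chair path, and the chair path is favoured over the boat path, of the paths computed.

What do the two saddle points share? Charges are IAO charges and bond orders are Wiberg bond orders in the IAO basis, at B3LYP-D3(BJ)/def2-SVP. The two paths are about the same in the mean share of their change in bond order that the two forming and breaking bonds have made, the charge on C7, the charge on C9, the charge on C3 and the charge on C5, all at the transition state. On the position along the path, the transition state is central in both paths.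

And where do the two transition states part? The synchronicity at the chair transition state, 0.98, is larger than that at the boat transition state, 0.87.

Next come the two ends of each path. The reaction energy in electronic energy between the separate, relaxed molecules of the two sides at ωB97M-V/def2-TZVP//B3LYP-D3(BJ)/def2-SVP in the gas phase on the chair path, 0.0 kcal/mol, and that on the boat path, 0.0 kcal/mol, are about the same.

And the barriers at the level of the geometries? The barrier in electronic energy above the reactant at its lowest located minimum at B3LYP-D3(BJ)/def2-SVP in the gas phase on the chair path, 32.2 kcal/mol, is lower than that on the boat path, 38.4 kcal/mol.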